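The forecaster saw the two structures and the bonds that change, and it saw no number of the calculation. It had no barrier, no length and no charge to go by. The step as drawn is `Br[c:7]1[cH:5][cH:2]o[cH:1]1.O=C/[CH:9]=[CH:4]/c1ccco1>>O=C[C@@H:9]1[C@H:2]2O[C@H:1]([C:7](Br)=[CH:5]2)[C@H:4]1c1ccco1`.

The step drawn here, read from left to right, is a Diels-Alder reaction.

Partner A is `Br[c:7]1[cH:5][cH:2]o[cH:1]1`, which bears C1, C2, C5 and C7, and partner B is `O=C/[CH:9]=[CH:4]/c1ccco1`, which bears C4 and C9. C1 and C2 are the two ring carbons joined to the oxygen of partner A, and the bromine stands on C7. In partner B, C9 bears the formyl group and C4 bears the furan ring. Two bonds form, C2-C9 and C1-C4. In the product, C5-C7 is drawn as a double bond, C4-C9, C1-C7 and C2-C5 have become single bonds, and the oxygen bridges C1 and C2.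

What did the forecaster make of this? The forecaster reasoned that partner A would pay for giving up the stabilisation of its furan ring, and that the aldehyde group would activate partner B only mildly. From these two points it inferred a value for the barrier.

The two forming bonds should be unequal. The forecaster argued that polarisation of partner B would place the larger orbital coefficient on C4, which should carry C1-C4 further than C2-C9. It thought that the furyl ring on C4 would push C1-C4 somewhat longer. It judged a length for each bond from this. The transition state should lie midway between reactants and product.

What kind of saddle point does the calculation locate? It has a single imaginary frequency of 492i cm-1, and the path runs in one stage. The reacting atoms form a ring of six atoms there, in the endo shape, with the formyl group s-cis to the reacting C4-C9 double bond.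

How long are the two forming bonds? The optimised structure has C2-C9 at 2.29 Å at the transition state, and the forecast of 2.45 Å for C2-C9 turned out 0.16 Å too long. For the other new bond the structure shows C1-C4 at 1.93 Å, and the forecast of 2.25 Å for C1-C4 turned out 0.32 Å too long. The finished bonds appear as C2-C9 at 1.59 Å at the product end of the path and C1-C4 at 1.58 Å.

How far have these bonds come on the way to the product? The bond orders are of Wiberg's kind, in the IAO basis and the charges are IAO charges, at B3LYP-D3(BJ)/def2-SVP. The saddle point carries C2-C9 with a bond order of 0.35 at the transition state and C1-C4 with a bond order of 0.54. C2-C9 has covered 38% of the way to its product bond order, and C1-C4 has covered 59% of the way to its product bond order. The two forming bonds have made 48% of their change in bond order on average. Concerning the place of the saddle point on the path, the blind forecast that the transition state would be central holds: the saddle point is central.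

How much charge passes between the partners on the way up? Partner A has given up 0.19 e of charge at the transition state, and partner B has taken up 0.19 e of charge at the transition state. Which pair of frontier orbitals stands closer? The gap from the HOMO of partner A to the LUMO of partner B at B3LYP-D3(BJ)/def2-SVP, 4.2 eV, is smaller than the gap from the HOMO of partner B to the LUMO of partner A at B3LYP-D3(BJ)/def2-SVP, 6.2 eV.

What remains is the energy of the step. The setting, unless another is named: electronic energy, ωB97M-V/def2-TZVP//B3LYP-D3(BJ)/def2-SVP, the gas phase, with a barrier measured from the separated molecules.

What does each partner pay at the saddle point, and what comes back? Taking the two apart there, the 23.4 kcal/mol of electronic energy to distort partner A, the 17.5 kcal/mol of electronic energy to distort partner B and the electronic interaction energy of -23.0 kcal/mol between them add up to the barrier of 17.9 kcal/mol in electronic energy above the separated molecules at B3LYP-D3(BJ)/def2-SVP in the gas phase.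

Over the whole step the calculation arrives at a reaction energy of -9.2 kcal/mol in electronic energy between the separate, relaxed molecules of the two sides at ωB97M-V/def2-TZVP//B3LYP-D3(BJ)/def2-SVP in the gas phase.

How high is the barrier itself? With the saddle point and the minima on both sides kept as optimised at B3LYP-D3(BJ)/def2-SVP, the barrier in electronic energy above the separated molecules in the gas phase comes to 17.9 kcal/mol at B3LYP-D3(BJ)/def2-SVP, 17.3 kcal/mol at B3LYP-D3(BJ)/6-31G(d), 20.9 kcal/mol at M06-2X/def2-TZVP, 17.3 kcal/mol at PBE0-D3(BJ)/def2-TZVP and 19.7 kcal/mol at ωB97M-V/def2-TZVP. The blind forecast of 20.0 kcal/mol for the barrier in electronic energy above the separated molecules at ωB97M-V/def2-TZVP//B3LYP-D3(BJ)/def2-SVP in the gas phase turned out 0.3 kcal/mol too high, which counts as a hit.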